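The forecaster saw the two drawn structures, the list of bonds that change and the setting of the calculation; it saw no energy, no length and no bond order. The reactant is `C/[C:4](=[C:2](\[O-])[CH2:7]C)[NH+:3]=[CH2:6]` and the product is `C[C:4](=[C:2]=O)[NH:3][CH2:6][CH2:7]C`. As drawn, the reactant carries a formal negative charge on the oxygen attached to C2 and a formal positive charge on N3, and the product carries no formal charge. C7 is a methylene carbon that bears a methyl group. In the reactant it is bonded to C2, and in the product it is bonded to C6. Two bonds therefore change as drawn. C6-C7 forms. C7-C2 breaks. The reacting atoms C7, C2, C4, N3 and C6 make a ring of five atoms at the transition state. In the product N3 carries a hydrogen and a propyl chain, and C2 is doubly bonded both to C4 and to the oxygen.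

The forecaster reasoned that a saturated carbon such as C7 would have to keep partial bonds to both C2 and C6 at once. It reasoned that the other substituents on C7 would flatten toward a trigonal shape, and that this should cost energy. The forecaster thought that the cancelling of the two formal charges would help the step, but it expected a barrier to remain in spite of that help. The forecaster judged the methyl group on C4 and the methyl group on C7 to be spectators. For the geometry, the forecaster pictured C7 about equally placed between its two partners, and it expected both partial bonds to be stretched. The forecaster argued that the new bond to C6 should be a little less developed than the old bond to C2 is stretched, so it expected the forming distance to exceed the breaking one slightly. The forecaster thought that a release of energy would pull the transition state toward the reactant, but it concluded that the need for nearly symmetric bonding at C7 would keep the transition state central.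

The energies are electronic energies at B3LYP-D3/TZVP in the gas phase, each side as the set optimised it: the energies and the saddle point come from the RGD1 data set, which assigned the saddle point to this reaction with a trained classifier and reports no path followed from it at a DFT level. Ours are the bond orders (Wiberg, IAO basis) and the IAO charges, at B3LYP-D3(BJ)/def2-SVP on the set's geometries.

At the saddle point the calculation gives 2.17 Å for C6-C7 and 2.10 Å for C7-C2 at the transition state. The bond orders there show C6-C7 with a bond order of 0.41 and C7-C2 with a bond order of 0.43. On the share of change in each: C6-C7 has made 41% of its change in bond order, and C7-C2 has made 56% of its change in bond order. For the pair, the two forming and breaking bonds have made 49% of their change in bond order on average. The two neighbouring bonds of the ring appear as C6-N3 with a bond order of 1.31 and C4-C2 with a bond order of 1.42. The charges that the calculation gives are -0.34 e on C7, -0.14 e on C6 and 0.30 e on C2.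

The energies come next. The calculation gives a barrier of 54.4 kcal/mol above the reactant. For the two sides it gives a reaction energy that comes to 0.0 kcal/mol. The back reaction has a 54.4 kcal/mol reverse barrier above the product.

On the forming bond: the blind forecast of 2.25 Å for C6-C7 at the transition state is 0.08 Å longer than the calculated value and counts as a hit. On the breaking bond: the forecast of 2.15 Å for C7-C2 is 0.05 Å longer than the calculated value and counts as a hit. On the position of the saddle point: the blind forecast that the transition state would be central holds: the saddle point is central. On the height of the barrier: the blind forecast of 32.0 kcal/mol for the barrier lies 22.4 kcal/mol under the calculated value.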